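The step as drawn is `COC[C:9]([C-:3](C#N)[N+:8](C)=[CH2:1])=[O:4]>>COC[C:9]1=[C:3](C#N)[N:8](C)[CH2:1][O:4]1`. As drawn, from left to right, this step is a ring closure of an acyl azomethine ylide to a 4-oxazoline. On the left, C3 carries a cyano group and a formal negative charge, and it is bonded to N8 and to the carbonyl carbon C9. N8 carries a methyl group and a formal positive charge, and a double bond joins it to C1, a methylene end. C9 is double-bonded to O4, and its remaining substituent is a methoxymethyl group. Neither C3 nor C9 bears a hydrogen. The reactant holds no ring, and its two opposite formal charges leave the molecule neutral overall. The product is a five-membered ring containing one oxygen and one nitrogen, and it has no formal charges. The new bond is C1-O4, a single bond from the methylene end to the carbonyl oxygen, and it closes the ring O4, C1, N8, C3, C9. No bond is lost outright. C9-O4 drops to a single bond, N8-C1 drops to a single bond, and C3-C9 rises to a double bond. On the product side, O4 has two carbon neighbours, and N8 is a neutral nitrogen with three carbon neighbours. Reaction energies are differences between the reactant and the product, each at its lowest located minimum; the energies are electronic, in the gas phase; the geometries come from B3LYP-D3(BJ)/def2-SVP and stay the same at both levels. This step's reaction energy reads -2.4 kcal/mol at B3LYP/def2-SVP and -2.6 kcal/mol at B3LYP-D3(BJ)/def2-SVP, a shift of -0.2 kcal/mol. Over 55 counted steps of this class, the shift has its median at +1.0 kcal/mol; +0.4 kcal/mol to +1.7 kcal/mol holds eight of ten; this step, one of those counted, lies under that span. With a further step of this class in hand, the class's rule gives that step's reaction energy at B3LYP-D3(BJ)/def2-SVP as the one at B3LYP/def2-SVP plus 1.0 kcal/mol, allowing 0.7 kcal/mol, as far as that span reaches from the median; it is the shift's spread that the margin measures: how near either level comes to the true value is another matter; a margin of more than half the median (0.7 kcal/mol on 1.0 kcal/mol) leaves the sign of the shift settled in eight cases of ten and its size open between +0.4 kcal/mol and +1.7 kcal/mol: what carries over is which way, not how far. On this step: -2.4 kcal/mol plus 1.0 kcal/mol gives -1.4 kcal/mol; the calculation at B3LYP-D3(BJ)/def2-SVP has -2.6 kcal/mol, a gap of 1.2 kcal/mol, outside the margin; the rule aside, only 0.2 kcal/mol separates the value at B3LYP/def2-SVP from the value at B3LYP-D3(BJ)/def2-SVP: the estimate lies further off than that.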